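`CCOC(=O)[C:6]1=[N:4][C@@H:9](C)[CH2:2]1>>CCOC(=O)[C:6](/[N:4]=[CH:9]\C)=[CH2:2]`

`C[C@@H:9]1[CH2:2][C:6](CC#N)=[N:4]1>>C/[CH:9]=[N:4]\[C:6](CC#N)=[CH2:2]`

The two reactions shown share their class: either one, taken from left to right as drawn, is a four-electron ring opening of a 1-azetine.

The single change between the two structures is the group on C6: ethoxycarbonyl in the ethoxycarbonyl member, cyanomethyl in the cyanomethyl member. Each left-hand side is a four-membered ring of three carbons and one nitrogen. Around that ring, C2 is a methylene carbon joined to C6 and C9, C6 carries a double bond to N4, and N4 is joined to C9, which bears a methyl group. Each right-hand side is an open chain, with C2 as a methylene end on C6 and with N4 linking C6 to C9. In both reactions the C2-C9 bond breaks, so the ring is gone. C2-C6 rises to a double bond, N4-C9 rises to a double bond, and C6-N4 drops to a single bond. C6 is thus itself an atom whose bonds change, and the varied group is attached to it on both sides. In the ethoxycarbonyl member, the carbonyl carbon of the group is bonded directly to C6. In the cyanomethyl member, a methylene carbon is bonded directly to C6, and the cyano group stands on that methylene carbon, one atom further off.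

Which member has the lower, that is the more negative, reaction energy is said only for differences above 1.0 kcal/mol; the reaction energies compared are electronic ones, from the single level B3LYP-D3(BJ)/def2-SVP; in the solvent model no structure is relaxed again: reactants and products stand as optimised in the gas phase; right-hand side less left-hand side, taken between the reactant and the product, each at its lowest located minimum: that is either member's reaction energy.

The reaction energies in the gas phase are -8.4 kcal/mol (the ethoxycarbonyl member) and -5.9 kcal/mol (the cyanomethyl member); the two differ by 2.5 kcal/mol, with the ethoxycarbonyl member the lower.

The ethoxycarbonyl member has a reaction energy of -7.7 kcal/mol in a conductor-like polarizable continuum model of toluene, the cyanomethyl member one of -5.3 kcal/mol; the ethoxycarbonyl member's reaction energy is the lower of the two, by 2.4 kcal/mol.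

On paper, the cyanomethyl member's reaction forwards and the ethoxycarbonyl member's backwards add up to an exchange, whose energy is the cyanomethyl member's reaction energy less the ethoxycarbonyl member's.

On going from the gas phase to the conductor-like model of toluene the reaction energy of the ethoxycarbonyl member shifts by +0.7 kcal/mol, the one of the cyanomethyl member by +0.6 kcal/mol; with its sign, the difference is +2.5 kcal/mol before and +2.4 kcal/mol after the change, 0.1 kcal/mol apart.

For 313 pairs from 264 reactions of the class, this change of medium shifts a reaction energy by 0.5 kcal/mol and the difference within a pair by 0.2 kcal/mol, median sizes; in eight pairs out of ten the difference changes by at most 0.5 kcal/mol; a lower member can be named in the gas phase in 232 pairs: in the conductor-like model of toluene the same member is lower in 225, the other in none, and the call is too close in 7; this pair was itself counted.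

In the case of one more pair from this class, the difference in the gas phase serves as the estimate in the conductor-like model of toluene, to within 0.5 kcal/mol eight times out of ten; in 225 of the 232 ranked pairs the lower member stays the same; the 0.2 kcal/mol of a difference compares with 0.5 kcal/mol for a reaction energy on its own: at least double; whether the continuum model is right in itself, these counts do not say.

This pair: a change of 0.1 kcal/mol in the difference, within the 0.5 kcal/mol that covers eight pairs in ten; in the gas phase as in the conductor-like model of toluene, the lower reaction energy belongs to the ethoxycarbonyl member.

How often such an estimate holds was counted on some computed cases of the class; for further cases it may hold less often.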